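On seeing `C[NH:4][C:2](=[O:1])[CH:6](C)C` set beside `C/[N:4]=[C:2]1\[O:1][C:6]1(C)C` and `[H][H]`, the forecaster thought of a loss of molecular hydrogen from an amide. As drawn, H4 sits on N4 and H6 on C6, the carbon that carries two methyl groups. In the products H4 and H6 are bonded to each other, and O1, C2 and C6 make up a three-membered ring with N4 doubly bonded to C2 outside it. Read off the drawings, H4-H6 forms, O1-C6 forms, C6-H6 breaks and N4-H4 breaks.

For the barrier, the forecaster reasoned that two strong bonds to hydrogen have to be given up in a constrained arrangement with little orbital assistance. It thought that the two methyl groups on C6 would support cationic character there while H6 left as a hydride toward a protic H4. The forecaster judged that this pairing of polarities would help somewhat and that the functional would tend to give reduced barriers.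

For the geometry, the forecaster expected a costly product to go with a product-like transition state. The contact between the two hydrogens should then be largely made and only moderately stretched against the hydrogen molecule. The oxygen was expected to be only partly closed onto C6, since the forecaster pictured C6 turning cationic and planar while the angle at C2 had yet to close. To the forecaster, a hydrogen molecule almost made and an energy near that of the product meant a late transition state.

The energies at B97-D3/def2-mSVP are electronic energies in the gas phase, each side as the set optimised it, the molecules of a side together as one complex: the energies and the saddle point come from the data set of Grambow, Pattanaik and Green, which checked that the motion of the imaginary mode fits the bonds that change and reports no path followed down from the saddle point. Ours, at B3LYP-D3(BJ)/def2-SVP on the set's geometries, are the bond orders (Wiberg, IAO basis), the IAO charges and any energy named at that level.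

At the saddle point the reacting atoms form a ring of six atoms. The hydrogen pair comes out with H4-H6 measuring 0.84 Å at the transition state, to be set beside H4-H6 measuring 0.75 Å in the products' complex. On this distance, the blind forecast of 0.95 Å for H4-H6 at the transition state is 0.11 Å longer than the calculated value and counts as a hit. The closing contact of the small ring appears with O1-C6 measuring 2.12 Å, against O1-C6 measuring 1.55 Å in the products' complex. The blind forecast of 2.00 Å for O1-C6 at the transition state is 0.12 Å shorter than the calculated value and counts as a hit.

The two bonds that are given up can be read in the same manner. The optimised reactant has C6-H6 measuring 1.10 Å in the reactant and N4-H4 measuring 1.01 Å. The saddle point has C6-H6 measuring 1.88 Å at the transition state and N4-H4 measuring 1.61 Å. In bond orders, the bond order of C6-H6 at the transition state, 0.19, and that of N4-H4, 0.23, are about the same, and the bond order of O1-C6 at the transition state, 0.31, is smaller than that of H4-H6, 0.66. The amide core itself shows a C2-O1 bond order of 1.35 at the transition state and an N4-C2 bond order of 1.59.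

Charges on the two hydrogens and on C6 complete the description. The reactant has H6 with a charge of 0.10 e in the reactant, H4 with a charge of 0.26 e and C6 with a charge of -0.12 e. The saddle point has H6 with a charge of -0.11 e at the transition state, H4 with a charge of 0.13 e and C6 with a charge of 0.22 e.

Expressed as shares of each bond's change, C6-H6 has made 80% of its change in bond order, and N4-H4 has made 76% of its change in bond order. For the forming pair, H4-H6 has made 67% of its change in bond order, and O1-C6 has made 34% of its change in bond order. On average the four forming and breaking bonds stand at 64% of their change in bond order. As to where the saddle point stands between the two sides, the blind forecast that the transition state would be late holds: the transition state is late.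

The energies come next. The calculation gives a 61.4 kcal/mol reaction energy. For the back reaction it finds a reverse barrier of 23.8 kcal/mol above the products' complex. In the forward direction the step has an 85.2 kcal/mol barrier above the reactant. Regarding that height, the blind forecast of 95.0 kcal/mol for the barrier lies 9.8 kcal/mol over the calculated value.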